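In `FC(F)(F)[C:6]1=[C:5](c2ccccn2)[CH2:8][N:1]=[N:2][CH2:9]1>>FC(F)(F)[C:6]([C:5](c1ccccn1)=[CH2:8])=[CH2:9].[N:1]#[N:2]` the bonds that have to be broken are C8-N1 and C9-N2, and no bond between a new pair of atoms has to be made. As drawn, from left to right, this step is a retro-Diels-Alder loss of dinitrogen from a 3,6-dihydropyridazine to a diene. The reactant `FC(F)(F)[C:6]1=[C:5](c2ccccn2)[CH2:8][N:1]=[N:2][CH2:9]1` is a six-membered ring of four carbons and two nitrogens, drawn with two double bonds, C5-C6 and N2-N1. C8 and C9 are methylene carbons, each bonded to one ring nitrogen and one doubly bonded ring carbon: C8 to N1 and C5, C9 to N2 and C6. C5 carries a pyridine ring, attached through the pyridine carbon next to the pyridine nitrogen, and C6 carries a trifluoromethyl group. Neither C5 nor C6 bears a hydrogen. With C8-N1 and C9-N2 broken, the ring is open at two places and splits into two molecules. N1 and N2 are the atoms of `[N:1]#[N:2]`, in which N2-N1 is a triple bond. The carbon fragment is `[CH2:8]=[C:5]([C:6](=[CH2:9])C(F)(F)F)c1ccccn1`, with the four-carbon chain C8, C5, C6, C9. C8-C5 rises to a double bond, C6-C9 rises to a double bond, and C5-C6 drops to a single bond. C8 and C9 are the terminal carbons of this diene, C5 and C6 its inner ones. A solvent model enters by single points alone, on the geometries optimised in the gas phase; the barriers told here are electronic energies, all at B3LYP-D3(BJ)/def2-SVP; the zero of every barrier is the reactant at its lowest located minimum. From the gas phase to a conductor-like polarizable continuum model of toluene this step's barrier goes from 13.0 kcal/mol to 13.1 kcal/mol; the shift with the change of medium is +0.1 kcal/mol. Among the steps counted for the class, 345 in all, the same change of medium shifts the barrier by +1.0 kcal/mol in the median, and by +0.5 kcal/mol to +1.2 kcal/mol in eight of ten; this step is one of the counted; it lies below that span. For a further step that belongs to this class, the barrier in the conductor-like model of toluene is estimated as the one in the gas phase plus 1.0 kcal/mol, the margin being 0.5 kcal/mol, the span's greatest distance from the median; the margin is as wide as the shift scatters in the class and says nothing of a model's accuracy. With this step's own numbers the rule reads 13.0 kcal/mol plus 1.0 kcal/mol, or 14.0 kcal/mol, while the conductor-like model of toluene gives 13.1 kcal/mol, and that leaves 0.9 kcal/mol, outside the margin; without the 1.0 kcal/mol of the rule the gap is 0.1 kcal/mol, the smaller of the two: here the 1.0 kcal/mol takes the estimate further off.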